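I start with what the forecaster could see. It had the drawn structures, the list of bonds that change, the level and the medium. It had no energy, no length and no bond order from the calculation.

The reactant is `C=[C:9]([C:5]#N)[C:7](=O)[N:8](C)C`. C9 carries the cyano carbon C5 and the carbonyl carbon C7. C7 carries the dimethylamino nitrogen N8. The products are `C[N:8](C)[C:5]#N` and `C=[C:9]=[C:7]=O`. I read the changes off the drawing. N8-C5 forms. C9-C5 breaks. N8-C7 breaks. C7-C9 rises to a double bond. The cyano group moves from carbon to nitrogen, and the molecule falls into two fragments. The reacting atoms C9, C5, N8 and C7 form a ring of four atoms at the transition state.

Now the forecaster's reasoning. The forecaster reasoned that the step would cost a great deal of energy. It reasoned that a carbon-carbon bond and an amide bond would be traded for a nitrogen-carbon bond and a cumulated fragment of high energy. From that cost the forecaster inferred that the transition state should look like the products. The forecaster pictured the cyano carbon bridging C9 and N8, and it expected the distance to N8 to be the shorter of the two. On the barrier, the forecaster argued that the nitrogen could help as a nucleophile toward the cyano carbon. It thought that nothing would make up for the tight ring or for the energy cost. The forecaster concluded that the barrier should equal the reaction energy plus an intrinsic increment.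

I move to the calculation and commit to geometry before energy. I take the new bond at the saddle point. The optimised structure has an N8-C5 distance of 1.45 Å at the transition state. On this length: the forecast of 1.85 Å for N8-C5 was 0.40 Å too long. For scale, the same pair of atoms ends at an N8-C5 distance of 1.33 Å at the product end of the path.

Next the bond from C9 to the cyano carbon. It starts from a C9-C5 distance of 1.43 Å at the reactant end of the path. At the saddle point I find a C9-C5 distance of 2.04 Å at the transition state. The forecast of 2.05 Å for C9-C5 was 0.01 Å too long, which counts as a hit.

The amide bond is the third one. The path takes it from an N8-C7 distance of 1.37 Å at the reactant end of the path to an N8-C7 distance of 1.75 Å at the transition state.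

How far have the bonds come? I need a convention: the bond orders are of Wiberg's kind, in the IAO basis and the charges are IAO charges, at B3LYP-D3(BJ)/def2-SVP. With that fixed, N8-C5 has covered 75% of the way to its product bond order at the transition state. Then C9-C5 has covered 69% of the way to its product bond order, and N8-C7 has covered 56% of the way to its product bond order. I also note C7-C9 with a bond order of 1.36. Over the set, on average the three forming and breaking bonds stand at 67% of their change in bond order. The same analysis yields a synchronicity of 0.92 at the transition state, and the path has a single stage. As to where the saddle point lies on the path, the blind forecast that the transition state would be late holds: the transition state is late.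

Now the energies. One convention for them: energies are given in electronic energy at ωB97M-V/def2-TZVP//B3LYP-D3(BJ)/def2-SVP in the gas phase, unless something else is named, and a barrier is counted from the minimum at the reactant end of the path. The two ends of the path are separated by a reaction energy of 56.9 kcal/mol in electronic energy between the minima at the two ends of the path at ωB97M-V/def2-TZVP//B3LYP-D3(BJ)/def2-SVP in the gas phase. I check the climb with two other functionals. One has a barrier in electronic energy above the minimum at the reactant end of the path at B3LYP-D3(BJ)/def2-SVP in the gas phase that comes to 86.1 kcal/mol. Another has a barrier in electronic energy above the minimum at the reactant end of the path at M06-2X/def2-TZVP//B3LYP-D3(BJ)/def2-SVP in the gas phase that comes to 88.9 kcal/mol. The reference value is a barrier in electronic energy above the minimum at the reactant end of the path at ωB97M-V/def2-TZVP//B3LYP-D3(BJ)/def2-SVP in the gas phase that comes to 89.1 kcal/mol. For the height of the climb, the blind forecast of 62.0 kcal/mol for the barrier in electronic energy above the minimum at the reactant end of the path at ωB97M-V/def2-TZVP//B3LYP-D3(BJ)/def2-SVP in the gas phase was 27.1 kcal/mol too low.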